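You have two molecules in front of you, and the groups on and next to their reacting atoms can be read straight off the drawing: `C[C:3]#[N+:7][S-:5].COC(=O)[C:4]#[C:2]C(F)(F)F>>COC(=O)[c:4]1[c:3](C)[n:7][s:5][c:2]1C(F)(F)F`. The step drawn here, read from left to right, is a 1,3-dipolar cycloaddition of a nitrile sulfide to an alkyne.

What sits on the nitrile sulfide `C[C:3]#[N+:7][S-:5]`? Its chain runs C3, N7, S5. C3 carries a methyl group and is joined to N7 by a triple bond. N7 stands in the middle of the chain with a formal positive charge, and S5 stands at the end with a formal negative charge and carries no other group.

And the alkyne `COC(=O)[C:4]#[C:2]C(F)(F)F`? Neither end of its triple bond, C4-C2, bears a hydrogen. C4 carries a methyl ester group, bonded through its carbonyl carbon, and C2 carries a trifluoromethyl group.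

Which end meets which? As drawn, the carbon with the methyl group meets the carbon with the ester group, and the sulfur meets the carbon with the trifluoromethyl group. Two bonds form: C3-C4 and S5-C2. No bond breaks. C3-N7 and C4-C2, both drawn as triple bonds in the reactants, are triple bonds no longer.

What is new in the product `COC(=O)[c:4]1[c:3](C)[n:7][s:5][c:2]1C(F)(F)F`? It has a five-membered isothiazole ring, running N7, S5, C2, C4, C3 and back to N7. C3 still bears its methyl group, C4 its ester group and C2 its trifluoromethyl group, S5 now has a bond to C2, and the formal charges on N7 and S5 are gone.

Electronic energies in the gas phase, barriers from the complex of the two partners; both levels on geometries from B3LYP-D3(BJ)/def2-SVP. At B3LYP-D3(BJ)/def2-SVP the saddle point lies 1.8 kcal/mol below the separated molecules and above the complex to which they first bind, 8.8 kcal/mol below them: the barriers here count from that complex. One caution: in a basis of this size each partner borrows the other's basis functions once the two are close, which lowers the complex and the transition state by a few kcal/mol against the separated molecules (basis-set superposition). Between B3LYP-D3(BJ)/def2-SVP and B3LYP-D3(BJ)/def2-TZVP this step's barrier moves by -0.2 kcal/mol: from 7.0 kcal/mol to 6.8 kcal/mol. Among the 363 steps of its class computed alike the median move is +0.5 kcal/mol; between -0.4 kcal/mol and +1.0 kcal/mol lie eight of ten: this step lies inside that span. A small median move, +0.5 kcal/mol: what counts on a next step of this class computed alike is the allowance, 0.9 kcal/mol around the barrier at B3LYP-D3(BJ)/def2-SVP with the median added: it held in eight of ten or more of these steps. For this step the sum is 7.5 kcal/mol and the barrier at B3LYP-D3(BJ)/def2-TZVP 6.8 kcal/mol: 0.7 kcal/mol apart, within the allowance; without the median added the miss is 0.2 kcal/mol; this step is itself among the 363 steps counted.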